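The reaction `[H]/N=[C:4](/[CH:9]=O)[C:5](N)=[O:8]>>N=[C:4]=[C:5](N)[O:8][CH:9]=O` asks for one new bond, C9-O8, and for the loss of one existing bond, C4-C9. What is called its class here: steps of two public data sets, computed anew, whose bonds form, break and change in order between the same elements and in the same pattern as this one's. The reactant is an open chain of three carbon atoms, C9, C4 and C5, and neither it nor the product carries a formal charge. C9 is the carbon of a formyl group: it bears one hydrogen and a doubly bonded oxygen, and its remaining bond runs to C4. C4, the middle carbon, bears no hydrogen; its double bond runs to an imine nitrogen that carries one hydrogen. C5 is the carbon of a primary amide: it bears an amino group and the doubly bonded oxygen O8, and a single bond joins it to C4. The step moves the formyl group from carbon to oxygen: C4-C9 breaks and C9-O8 forms. C5-O8 drops to a single bond, and C5-C4 rises to a double bond. The imine nitrogen stays on C4 with its hydrogen, the amino group stays on C5, and the formyl carbon keeps its hydrogen and its doubly bonded oxygen, so no hydrogen changes place. At the saddle point the reacting atoms C4, C5, O8 and C9 form a ring of four atoms. The product is a ketenimine: C4 now bears two double bonds, one to the imine nitrogen and one to C5, while C5 bears the amino group and O8, the oxygen of a new formate ester. Both barriers are electronic energies in the gas phase, counted from the minimum at the reactant end of the path, on geometries from B3LYP-D3(BJ)/def2-SVP. This step's barrier reads 63.1 kcal/mol at B3LYP/def2-SVP and 63.5 kcal/mol at B3LYP-D3(BJ)/def2-SVP, a move by +0.4 kcal/mol. For that change the class's median is +0.3 kcal/mol over 241 steps computed alike; eight of ten lie between -0.4 kcal/mol and +0.7 kcal/mol; this step lies inside that span. Between B3LYP/def2-SVP and B3LYP-D3(BJ)/def2-SVP the class's median move is small, +0.3 kcal/mol: on a next step of this class computed alike it is the allowance that counts: 0.7 kcal/mol around the barrier at B3LYP/def2-SVP with the median added, as in eight of ten or more of these steps. On this step itself 63.1 kcal/mol with the median added gives 63.4 kcal/mol, 0.1 kcal/mol from the 63.5 kcal/mol at B3LYP-D3(BJ)/def2-SVP: within that allowance; without the median added the miss is 0.4 kcal/mol; this step is one of the 241 steps counted.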